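`c1(ccc[cH:5][c:9]1[NH:1][C:7](=[O:4])[c:2]1[cH:8]cc(OCc2c3ccccc3nc(c2)C)cc1)[C@H]1[NH:3]C(=O)NC1=O`

C7-N1 is the bond to watch, and it answers your question of how this amide swings round. Here is the whole molecule: `c1(ccc[cH:5][c:9]1[NH:1][C:7](=[O:4])[c:2]1[cH:8]cc(OCc2c3ccccc3nc(c2)C)cc1)[C@H]1[NH:3]C(=O)NC1=O`.

No bond forms or breaks: this is a rotation around the bond from carbon to nitrogen of an N-aryl amide. Read the amide before anything else: C7 carries O4 and the ring carbon C2, while N1 carries H1 and the ring carbon C9. C2 belongs to a benzene ring whose opposite carbon bears an ether oxygen, then a methylene group, then a methylquinoline. C9 belongs to a second benzene ring, with C5 on one side of it and, on the other, a carbon bearing a hydantoin ring that contains N3. Both energies and geometries are those of a neural network potential named OrbMol v2.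

The drawing leaves several things open. Which group on N1 faces O4 at each end? How far does C7-N1 stretch as it turns? Does N1 keep its bonds in one plane? Do the two benzene rings hold still? Does H1 come near N3?

Take the two ends of the turn and the point between them. The side of O4 is held by C9 in the starting form and by H1 in the final form. At the top of the barrier the torsion angle O4-C7-N1-H1 comes to 74°; it is about -170° in the starting form and about 0° in the final form. In the starting form the torsion O4-C7-N1-C9 is about 0°, at the top of the barrier -60°, in the final form about -155°. At the top of the barrier both groups on N1 lean toward O4, one on each face of the carbonyl plane.

Now the bond and its nitrogen. C7-N1 runs from 1.37 Å in the starting form to 1.44 Å at the top of the barrier and to 1.39 Å in the final form. The sum of the three bond angles at N1 moves from 358° through about 345° at the top of the barrier to 356°.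

Then look at the benzene rings on either side. N1-C9 turns as well on the way: in the starting form the twist about N1-C9 (zero when flat) is about 90°, at the top of the barrier about 5°, in the final form about 35°. At the top of the barrier the departure from flat about C2-C7 comes to about 10°; it is about 15° in the starting form and about 40° in the final form. The contact H1···N3 goes from 3.9 Å in the starting form to 2.3 Å at the top of the barrier and to 2.5 Å in the final form.

All of these shapes and the figures below come from one calculation. The potential imitates ωB97M-V with def2-TZVPD. Now for the climb itself. Gas-phase electronic energy is meant, measured from the starting minimum. The turn passes over a 12.3 kcal/mol barrier. The barrier belongs to a single initial conformer. End minus start comes to 0.6 kcal/mol, and the two count as level. Only one of the two ways over the top was followed.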